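The bonds to make and break are read from the labels of `C=[CH:2][O:7][CH2:9][O:4]N>>[O:7]=[CH2:9].C=[CH:2][O:4]N`: C2-O4 has to be made, C2-O7 and C9-O4 have to be broken, and C9-O7 rises to a double bond. The steps of its class are taken from two public data sets and computed anew: those in which the same pattern of bonds between the same elements forms, breaks and changes in order.

The reactant `C=[CH:2][O:7][CH2:9][O:4]N` is an open chain of six heavy atoms, with no ring and no formal charge. At one end stands a vinyl group: its inner carbon, C2, bears one hydrogen and is joined by a double bond to an unlabelled terminal methylene carbon. C2 also carries O7. O7 is joined to C9, a methylene carbon with two hydrogens and no further substituent. C9 carries O4, and O4 bears an amino group, whose nitrogen has two hydrogens and ends the chain. C9 is therefore bonded to two oxygens, O7 on the vinyl side and O4 on the amino side. The carbon-carbon double bond and the oxygen-nitrogen bond are the same on both sides of the arrow, and neither is among the bonds that change.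

Four atoms take part: C2, O7, C9 and O4. At the saddle point these reacting atoms form a ring of four atoms. One molecule gives two in this single step. The first is formaldehyde, `[CH2:9]=[O:7]`, in which C9 bears O7 as a doubly bonded oxygen and keeps its two hydrogens. The second is `C=[CH:2][O:4]N`, in which the new C2-O4 bond joins the vinyl group directly to the oxygen that carries the amino group.

Geometries from B3LYP-D3(BJ)/def2-SVP; on them electronic energies in the gas phase, barriers from the minimum at the reactant end of the path. The barrier of this step: 74.1 kcal/mol at M06-2X/def2-TZVP; 71.4 kcal/mol at ωB97M-V/def2-TZVP; the move, -2.7 kcal/mol. Over 112 steps of the class, computed alike, that change has a median of -3.6 kcal/mol; its middle eight tenths run from -5.0 kcal/mol to -2.8 kcal/mol: this step lies over the upper end of that span. The barrier at M06-2X/def2-TZVP with the class's median added came within 1.4 kcal/mol of the barrier at ωB97M-V/def2-TZVP in eight of ten or more of these steps: allow for as much on a next step of the class. For this step the sum is 70.5 kcal/mol and the barrier at ωB97M-V/def2-TZVP 71.4 kcal/mol: 0.9 kcal/mol apart, within the allowance; that allowance is the span's longer side: a step can lie beyond the nearer end of the span and within the allowance; taken as it is, the barrier at M06-2X/def2-TZVP misses that at ωB97M-V/def2-TZVP by 2.7 kcal/mol; this step is one of the 112 steps counted.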